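How much of a new bond does this step need in place at its saddle point? Let us put the reaction on the board: `CO[C:1](=[O:8])[CH-:6][N+:9]#[C:2]c1ccco1>>CO[c:1]1[o:8][c:2](-c2ccco2)[n:9][cH:6]1`. As drawn, from left to right, this step is a ring closure of a C-acyl nitrile ylide to an oxazole.

We start with the left-hand structure and walk along its chain. C6 carries the formal negative charge and N9 the formal positive one, with N9 joined to C6 on one side and triply bonded to C2 on the other. C2 bears the furan ring. C6 bears the ester group, whose carbonyl carbon is C1 and whose carbonyl oxygen is O8, with a methoxy group also on C1. Now the right-hand structure. The chain has become a five-membered ring, with the methoxy group and the furan ring still attached.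

Setting the two drawings side by side, and writing the ring with alternating single and double bonds, we see one new bond: C2-O8 closes the ring. In the same step, C1-O8 drops to a single bond and C6-C1 rises to a double bond. C2-N9, drawn triple on the left, is a ring bond on the right.

So we have questions for the calculation. How long is C2-O8 at the saddle point? How far have the neighbouring bonds moved by then? What happens to the charge on the two atoms that meet? How high is the climb, and where does the step end?

Charges are IAO charges and bond orders are Wiberg bond orders in the IAO basis, at B3LYP-D3(BJ)/def2-SVP. The optimised structures have C2-O8 at 2.07 Å at the transition state and C2-O8 at 1.37 Å at the product end of the path. For the new bond, we find a bond order of 0.31 for C2-O8 at the transition state. C2-O8 has made 27% of its change in bond order. What of C6-C1, C1-O8 and C2-N9 at that point? There we find a bond order of 1.20 for C6-C1, a bond order of 1.50 for C1-O8 and a bond order of 1.87 for C2-N9. This is an early transition state, and the path runs in one stage.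

Now the two atoms that meet. For the carbon we write down -0.01 e on C2 at the reactant end of the path and 0.11 e on C2 at the transition state. For the oxygen we write down -0.48 e on O8 at the reactant end of the path and -0.45 e on O8 at the transition state.

We come to the height of the climb. On energies, unless something else is named, barriers are counted from the reactant at its lowest located minimum and given in electronic energy with zero-point energy, in the gas phase, at ωB97M-V/def2-TZVP//B3LYP-D3(BJ)/def2-SVP. The climb from the ylide comes out as a 6.6 kcal/mol barrier in electronic energy with zero-point energy above the reactant at its lowest located minimum at ωB97M-V/def2-TZVP//B3LYP-D3(BJ)/def2-SVP in the gas phase. What does a continuum around the molecule do to it? The barrier, counted from the reactant at its lowest located minimum, rises by 1.1 kcal/mol on the way from the gas phase into the SMD (solvation model based on density) continuum model of acetonitrile, at B3LYP-D3(BJ)/def2-SVP, in electronic energy. And where does the step end? It closes with a reaction energy of -24.7 kcal/mol in electronic energy with zero-point energy between the reactant and the product, each at its lowest located minimum at ωB97M-V/def2-TZVP//B3LYP-D3(BJ)/def2-SVP in the gas phase.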